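Start at the reactant end of the path, where every bond is still as drawn, and read the whole step from its labelled structures: `CC(C)(C)/[CH:8]=[CH:2]\[CH2:6][SiH3:9]>>CC(C)(C)[C@@H:8]([CH:2]=[CH2:6])[SiH3:9]`. The reactant is `CC(C)(C)/C=C\C[SiH3]` and the product is `C=C[C@@H]([SiH3])C(C)(C)C`. As drawn, from left to right, this step is a 1,3-silyl shift of an allylsilane.

Go through the reactant atom by atom. C8 and C2 are the two carbons of the double bond, and each has one hydrogen. C8 carries a tert-butyl group. C2 carries C6, a methylene carbon, and C6 carries Si9, the silicon of a silyl group with three hydrogens. The double bond is drawn cis: the tert-butyl group and C6 stand on the same side of it. So the reacting atoms form a chain, Si9, C6, C2, C8, and the three carbons of that chain are the allyl unit. One end of the unit, C6, holds the silicon. The other end, C8, holds the tert-butyl group.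

Now the product. Silicon sits on C8, which holds four different groups: a hydrogen, the tert-butyl group, the silyl group and a vinyl group made of C2 and C6. C8 is therefore a stereocentre, drawn with one configuration, whereas the reactant has no stereocentre at all. C6 is now a methylene end, with two hydrogens and no silicon. C2 still has its one hydrogen and stands in the middle of the unit, as it did in the reactant.

Four bonds change in this one step. Si9-C8 forms. Si9-C6 breaks. C6-C2 rises to a double bond. C2-C8 drops to a single bond. The silyl group keeps its three hydrogens, and the tert-butyl group stays on C8 from one end of the path to the other. Reactant and product are isomers: one molecule goes in, one molecule comes out, and the only things that move are the silyl group and the double bond.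

At B3LYP-D3(BJ)/def2-SVP in the gas phase: electronic energies, counted from the minimum at the reactant end of the path; a bond's progress is the share made of its change in Wiberg bond order between the path's two ends. The barrier comes to 52.1 kcal/mol, the reaction energy to +2.6 kcal/mol. The saddle point has Si9-C8 at 2.36 Å (bond order 0.26) and Si9-C6 at 2.33 Å (bond order 0.26). The 45 steps of its class, computed alike, have a median of 52% for how far the two forming and breaking bonds have come at the saddle point, and eight of ten lie between 50% and 54%; here it is 49% on the mean: this step lies at the lower edge of that span, within a point of its end. Halved at the median of their reaction energies, +4.2 kcal/mol, these steps show a median of 51% at the saddle points of the less uphill half and of 53% in the other half: in this class the bonds have come less far at the saddle points of the less uphill steps; this step is of the less uphill half. Its class beside two others computed alike, in the order of their median reaction energies; each gives that median and the median of how far the bonds have come at the saddle points: an intramolecular Diels-Alder reaction, 333 steps: -36.3 kcal/mol, 35%; a [2,3]-sigmatropic rearrangement of an allylic sulfoxide or selenoxide (the Mislow-Evans type), 43 steps: -10.6 kcal/mol, 45%; this step's class, 45 steps: +4.2 kcal/mol, 52%. Over the steps of this step's class the bond in Si9-C8's place is the further along at the saddle point in 0 of every 100, the one in Si9-C6's place in 100; in 0 the two are level or no call can be made; in this step Si9-C6 is the further along. Within 2 points of the median of this step's class: there lie eight of ten or more of its steps, and so much a next step of the class has to allow for; less far the less uphill that next step is. At the more reliable ωB97M-V/def2-TZVP the median reaction energy for the [2,3]-sigmatropic rearrangement of an allylic sulfoxide or selenoxide would be about -2 kcal/mol in place of -10.6 kcal/mol. In solution an allylic sulfoxide is as a rule more stable than its sulfenate, so that rearrangement usually runs slightly uphill.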